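The bonds to make and break stand in the drawn reaction, `CC(=O)[c:7]1nc[cH:3][n:4][n:8]1.CC(C)C[C:1]#[CH:2]>>CC(=O)[c:7]1nc[cH:3][c:1](CC(C)C)[cH:2]1.[N:4]#[N:8]`: C7-C2 and C3-C1 form, C7-N8 and N4-C3 break. The six-membered ring on the left carries the acetyl group on C7, and C3 is a ring carbon bearing hydrogen. N4 and N8 are neighbours in that ring and leave it as dinitrogen. The alkyne brings C1, which carries the isobutyl group, and C2, its terminal carbon. C7 is joined to C2 and C3 to C1, so a new six-membered ring closes, with one nitrogen in it.

As drawn, from left to right, this step is a Diels-Alder reaction of a triazine or pyridazine with an alkyne in which dinitrogen leaves in the same kinetic step. From the saddle point the path followed at this level leads down to the aromatic ring and dinitrogen and passes the bicyclic adduct's geometry without stopping at a minimum.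

How high is the saddle point of this step, and how much does that number depend on the level of theory? The saddle point and the minima on both sides were optimised at B3LYP-D3(BJ)/def2-SVP; every other level here is a single point on those geometries. Energies are given in electronic energy at B3LYP-D3(BJ)/def2-SVP in the gas phase and a barrier is counted from the separated molecules, unless something else is named. This step has a barrier that comes to 17.9 kcal/mol above the separated molecules, in electronic energy at B3LYP-D3(BJ)/def2-SVP in the gas phase.

What do the other levels give on these geometries? The next level differs from the geometry's own in its basis set alone, and there the step has a barrier that comes to 20.9 kcal/mol above the separated molecules, in electronic energy at B3LYP-D3(BJ)/def2-TZVP//B3LYP-D3(BJ)/def2-SVP in the gas phase. A second functional on that same basis set brings a barrier that comes to 17.1 kcal/mol above the separated molecules, in electronic energy at PBE0-D3(BJ)/def2-TZVP//B3LYP-D3(BJ)/def2-SVP in the gas phase. The remaining level differs in both of its names, and it gives a barrier that comes to 20.5 kcal/mol above the separated molecules, in electronic energy at M06-2X/6-311+G(d,p)//B3LYP-D3(BJ)/def2-SVP in the gas phase.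

How do the two sides of the drawn reaction lie in energy? The opening entry is a reaction energy that comes to -104.7 kcal/mol between the separate, relaxed molecules of the two sides, in electronic energy at B3LYP-D3(BJ)/def2-SVP in the gas phase. Then comes a reaction energy that comes to -104.0 kcal/mol between the separate, relaxed molecules of the two sides, in electronic energy at B3LYP-D3(BJ)/def2-TZVP//B3LYP-D3(BJ)/def2-SVP in the gas phase. The second functional has a reaction energy that comes to -104.9 kcal/mol between the separate, relaxed molecules of the two sides, in electronic energy at PBE0-D3(BJ)/def2-TZVP//B3LYP-D3(BJ)/def2-SVP in the gas phase. The remaining level has a reaction energy that comes to -105.2 kcal/mol between the separate, relaxed molecules of the two sides, in electronic energy at M06-2X/6-311+G(d,p)//B3LYP-D3(BJ)/def2-SVP in the gas phase.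

What separates each barrier from the one at the geometry's own level, taken in the same order? For the change of basis set, set against B3LYP-D3(BJ)/def2-SVP, B3LYP-D3(BJ)/def2-TZVP//B3LYP-D3(BJ)/def2-SVP raises the barrier, counted from the separated molecules, by 3.0 kcal/mol; both barriers are in electronic energy in the gas phase. For the second functional, set against B3LYP-D3(BJ)/def2-SVP, PBE0-D3(BJ)/def2-TZVP//B3LYP-D3(BJ)/def2-SVP moves the barrier, counted from the separated molecules, by 0.8 kcal/mol: the two values count as about the same; both barriers are in electronic energy in the gas phase. For the remaining level, set against B3LYP-D3(BJ)/def2-SVP, M06-2X/6-311+G(d,p)//B3LYP-D3(BJ)/def2-SVP raises the barrier, counted from the separated molecules, by 2.6 kcal/mol; both barriers are in electronic energy in the gas phase.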